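A forecaster working from the drawing alone had the two structures, the bonds that change, the level and the medium, and had no number from the calculation. The step on that drawing is `c1ccc([N+:9](=[CH2:2])[O-:1])cc1.C[C:8]#[C:3]C(F)(F)F>>C[C:8]1=[C:3](C(F)(F)F)[O:1][N:9](c2ccccc2)[CH2:2]1`. The step drawn here, read from left to right, is a 1,3-dipolar cycloaddition of a nitrone to an alkyne. Here partner A is `[CH2:2]=[N+:9]([O-:1])c1ccccc1`, which bears O1, C2 and N9, and partner B is `C[C:8]#[C:3]C(F)(F)F`, which bears C3 and C8.

Start with what the drawing shows. N9 is bonded to O1, to C2 and to a phenyl ring. The alkyne has the trifluoromethyl group on C3 and a methyl group on C8. The drawn product is a five-membered ring of O1, N9, C2, C8 and C3. C2-C8 forms and O1-C3 forms, while C2-N9 drops to a single bond and C8-C3 drops to a double bond.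

The forecaster reasoned that the trifluoromethyl group would lower the empty orbital of the alkyne and that the nitrone would donate into it. It judged that oxygen going to the carbon with that group would be the less natural pairing electronically. It thought the phenyl group on N9 would slightly dampen the nitrone. It argued that an alkyne would be stiffer than an alkene and would react more reluctantly. The forecaster concluded with a single figure for the barrier of this path.

The forecaster assumed that C2-C8 would be the shorter forming bond and O1-C3 the longer one. It reasoned that C2 would be an open methylene end and that O1 would face the trifluoromethyl group on C3. The forecaster pictured long forming bonds and a partly bent alkyne; it judged that the transition state would be central.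

Now to the calculation, where energies are given in electronic energy at ωB97X-D/def2-TZVP//B3LYP-D3(BJ)/def2-SVP in the gas phase and a barrier is counted from the separated molecules, unless something else is named. The path runs in one stage. The whole change from the two reactants to the ring carries a -51.0 kcal/mol reaction energy at ωB97X-D/def2-TZVP//B3LYP-D3(BJ)/def2-SVP in the gas phase, in electronic energy, between the separate, relaxed molecules of the two sides.

What does it cost to bring the two partners to the saddle point? The 8.4 kcal/mol of electronic energy to distort partner A, the 10.7 kcal/mol of electronic energy to distort partner B and the electronic interaction energy of -15.7 kcal/mol between them add up to the barrier of 3.4 kcal/mol in electronic energy above the separated molecules at B3LYP-D3(BJ)/def2-SVP in the gas phase. Now the barrier across the functionals. Keeping the structures of the saddle point and of the minima on both sides as B3LYP-D3(BJ)/def2-SVP gave them, the barrier in electronic energy above the separated molecules in the gas phase is 3.4 kcal/mol at B3LYP-D3(BJ)/def2-SVP, 8.7 kcal/mol at B3LYP-D3(BJ)/def2-TZVP, 10.0 kcal/mol at M06-2X/def2-TZVP, 7.0 kcal/mol at PBE0-D3(BJ)/def2-TZVP and 11.4 kcal/mol at ωB97X-D/def2-TZVP. The blind forecast of 21.0 kcal/mol for the barrier in electronic energy above the separated molecules at ωB97X-D/def2-TZVP//B3LYP-D3(BJ)/def2-SVP in the gas phase came out 9.6 kcal/mol too high.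

Next come the two new contacts. The optimised saddle point has C2-C8 measuring 2.24 Å at the transition state. The forecast of 2.15 Å for C2-C8 came out 0.09 Å too short, which counts as a hit. The contact on the oxygen side shows O1-C3 measuring 2.13 Å. The forecast of 2.30 Å for O1-C3 came out 0.17 Å too long. The guess that C2-C8 would be the shorter forming bond does not hold: O1-C3 is the shorter one at the transition state. The finished ring has C2-C8 measuring 1.52 Å at the product end of the path and O1-C3 measuring 1.37 Å.

That leaves the look of the saddle point, and for this the bonds themselves are the thing to read. Here charges are IAO charges and bond orders are Wiberg bond orders in the IAO basis, at B3LYP-D3(BJ)/def2-SVP. The two new bonds show C2-C8 with a bond order of 0.31 at the transition state and O1-C3 with a bond order of 0.28. The bonds already present in the partners stand at C2-N9 with a bond order of 1.39, C8-C3 with a bond order of 2.44 and N9-O1 with a bond order of 1.24. Set against the whole journey from reactants to ring, C2-C8 has made 31% of its change in bond order, and O1-C3 has made 27% of its change in bond order. The step has a synchronicity of 0.92 at the transition state. On average the two forming bonds stand at 29% of their change in bond order at the transition state. The blind forecast that the transition state would be central does not hold: the transition state is early.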